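`C[N+:1](C)([CH2:5][C:3](F)=[CH2:8])[O-:4]>>C[N:1](C)[O:4][CH2:8][C:3](F)=[CH2:5]`

`CCC(=O)[C:3](=[CH2:8])[CH2:5][N+:1](C)(C)[O-:4]>>CCC(=O)[C:3]([CH2:8][O:4][N:1](C)C)=[CH2:5]`

Each of the two reactions drawn here, read from left to right, is a [2,3]-Meisenheimer rearrangement of an allylic amine oxide.

The single change between the two structures lies on C3: the fluoro member carries a fluoro group there, and the propanoyl member carries a propanoyl group, bound to C3 through its carbonyl carbon. The rest of the two reactants is identical. In each reactant, N1 has a positive formal charge and bears two methyl groups, the negatively charged oxygen O4 and the methylene carbon C5. C5 is singly bonded to C3, and C3 is doubly bonded to the terminal methylene carbon C8. In both reactions the C8-O4 bond forms and the C5-N1 bond breaks in the same step, while C3-C5 rises to a double bond and C8-C3 drops to a single bond. The varied group sits on C3, which belongs to neither the forming nor the breaking bond; C3 stands directly next to C8, which gains the bond to oxygen, and to C5, which loses the bond to nitrogen. Each product is a neutral hydroxylamine ether in which N1 keeps its two methyl groups and its bond to O4, and O4 carries the allyl chain through C8, with C5 as the terminal methylene.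

No structure is optimised anew for the other kind of energy: geometries and harmonic frequencies are those of B3LYP-D3(BJ)/def2-SVP; no lower barrier is named where the two lie within 1.0 kcal/mol; for either member a barrier is the height above the reactant at its lowest located minimum; the numbers compared are barriers at B3LYP-D3(BJ)/def2-SVP in the gas phase; the free energies are for 298.15 K, each molecule taken as an ideal gas at 1 atm.

In electronic energy one finds a barrier of 11.8 kcal/mol for the fluoro member and of 10.0 kcal/mol for the propanoyl member; the gap is 1.8 kcal/mol, and the lower barrier is the propanoyl member's.

The fluoro member comes to a barrier of 10.4 kcal/mol in free energy, the propanoyl member to one of 9.6 kcal/mol; with 0.8 kcal/mol between the two, the barriers are too close to call.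

With the change of the kind of energy the fluoro member's barrier moves by -1.4 kcal/mol and the propanoyl member's by -0.4 kcal/mol; the gap, the propanoyl member's barrier less the fluoro member's, goes from -1.8 kcal/mol to -0.8 kcal/mol: a move of 1.0 kcal/mol.

For the 196 pairs counted in this class, which 103 reactions make up, the sizes of the moves have these medians: 1.2 kcal/mol for a barrier, 0.6 kcal/mol for a gap; for eight of ten gaps the move is 1.0 kcal/mol or less; of the 110 pairs whose gap is called in electronic energy, the order in free energy is the same in 94, the reverse in none and too close to call in 16; the class's count takes in this pair too.

When a further pair of the class is taken up, take the gap in electronic energy as the estimate of the gap in free energy, usually to within 1.0 kcal/mol; the barriers themselves move at least twice as far: 1.2 kcal/mol in the median against 0.6 kcal/mol; what is counted is what the change of the kind of energy does to a pair's gap, not the error of the harmonic treatment.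

This pair's own move of the gap, 1.0 kcal/mol, lies within the 1.0 kcal/mol that covers eight cases of ten; the order of the two is called in electronic energy and too close to call in free energy.

How often such an estimate holds was counted on some computed cases of the class; for further cases it may hold less often.

With the geometries unchanged, a better level, ωB97M-V/def2-TZVP, gives electronic barriers of 23.9 kcal/mol for the fluoro member and 17.3 kcal/mol for the propanoyl member. In free energy, by the same corrections as above, they become 22.5 kcal/mol for the fluoro member and 16.9 kcal/mol for the propanoyl member, so there the propanoyl member has the lower barrier.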